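What sits where? The ring of `COC(=O)[C@@H:8]1[CH:3]=[CH:1][CH2:7]O1` has five members, one of them oxygen. C8 carries the ester group, H8 and the ring oxygen, and it is joined to C3. C7 carries H7, a second hydrogen and the same ring oxygen, and it is joined to C1. The double bond lies between C3 and C1 as drawn. In this step H8-H7 forms, the bonds H8-C8 and C7-H7 break, and the products are `COC(=O)c1ccco1` and `[H][H]`.

What should one expect from these structures? The forecaster pictured both hydrogens leaving in one concerted event. It reasoned that the cost of the climb should lie in the two strong carbon-hydrogen bonds, and that the two hydrogens would have to approach each other across the ring. The forecaster expected the ester group on C8 to weaken the H8-C8 bond and thereby ease the climb. The forecaster judged the reaction to be uphill in electronic energy, with the new aromatic ring and H8-H7 set against the two lost carbon-hydrogen bonds. The ester group should trim that cost, since it would conjugate with the ring in the product.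

From where is the count made? Energies are given in electronic energy at ωB97M-V/def2-TZVP//B3LYP-D3(BJ)/def2-SVP in the gas phase, unless something else is named, and a barrier is counted from the reactant at its lowest located minimum. For the climb itself, the calculation finds a barrier in electronic energy above the reactant at its lowest located minimum at ωB97M-V/def2-TZVP//B3LYP-D3(BJ)/def2-SVP in the gas phase that comes to 53.4 kcal/mol. The blind forecast of 52.0 kcal/mol for the barrier in electronic energy above the reactant at its lowest located minimum at ωB97M-V/def2-TZVP//B3LYP-D3(BJ)/def2-SVP in the gas phase lies 1.4 kcal/mol under the calculated value and counts as a hit. And how do the two sides compare? The balance of the step comes out as a reaction energy in electronic energy between the separate, relaxed molecules of the two sides at ωB97M-V/def2-TZVP//B3LYP-D3(BJ)/def2-SVP in the gas phase that comes to 11.9 kcal/mol. The blind forecast of 11.0 kcal/mol for the reaction energy in electronic energy between the separate, relaxed molecules of the two sides at ωB97M-V/def2-TZVP//B3LYP-D3(BJ)/def2-SVP in the gas phase lies 0.9 kcal/mol under the calculated value and counts as a hit.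

Is a bare electronic figure the barrier one needs? Next in line stands a barrier in electronic energy with zero-point energy above the reactant at its lowest located minimum at ωB97M-V/def2-TZVP//B3LYP-D3(BJ)/def2-SVP in the gas phase that comes to 48.7 kcal/mol. The enthalpy of activation is the heat content of the saddle point minus that of the reactant. For this step the calculation has a barrier in enthalpy above the reactant at its lowest located minimum at ωB97M-V/def2-TZVP//B3LYP-D3(BJ)/def2-SVP in the gas phase that comes to 48.3 kcal/mol. Then comes a barrier in free energy (harmonic, 1 atm) above the reactant at its lowest located minimum at ωB97M-V/def2-TZVP//B3LYP-D3(BJ)/def2-SVP in the gas phase that comes to 49.4 kcal/mol. What of the low modes? Their treatment leaves a barrier in free energy (low modes after Grimme, 1 atm) above the reactant at its lowest located minimum at ωB97M-V/def2-TZVP//B3LYP-D3(BJ)/def2-SVP in the gas phase that comes to 49.1 kcal/mol. And the standard state? The change leaves a barrier in free energy (harmonic, 1 M) above the reactant at its lowest located minimum at ωB97M-V/def2-TZVP//B3LYP-D3(BJ)/def2-SVP in the gas phase that comes to 49.4 kcal/mol, and with the low modes treated as well there stands a barrier in free energy (low modes after Grimme, 1 M) above the reactant at its lowest located minimum at ωB97M-V/def2-TZVP//B3LYP-D3(BJ)/def2-SVP in the gas phase that comes to 49.1 kcal/mol.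

How much hangs on the level of theory? Keeping the structures of the saddle point and of the minima on both sides as B3LYP-D3(BJ)/def2-SVP gave them, the barrier in electronic energy above the reactant at its lowest located minimum in the gas phase is 49.9 kcal/mol at B3LYP-D3(BJ)/def2-SVP, 53.8 kcal/mol at B3LYP/6-31G(d), 48.8 kcal/mol at PBE0-D3(BJ)/def2-SVP, 49.6 kcal/mol at PBE0-D3(BJ)/def2-TZVP and 53.4 kcal/mol at ωB97M-V/def2-TZVP. Starting from the level of the geometries, in electronic energy in the gas phase, the change from B3LYP-D3(BJ)/def2-SVP to B3LYP/6-31G(d)//B3LYP-D3(BJ)/def2-SVP raises the barrier, counted from the reactant at its lowest located minimum, by 3.9 kcal/mol. Within the same comparison, in electronic energy in the gas phase, the change from B3LYP-D3(BJ)/def2-SVP to PBE0-D3(BJ)/def2-SVP//B3LYP-D3(BJ)/def2-SVP lowers the barrier, counted from the reactant at its lowest located minimum, by 1.1 kcal/mol. Last, in electronic energy in the gas phase, the change from B3LYP-D3(BJ)/def2-SVP to PBE0-D3(BJ)/def2-TZVP//B3LYP-D3(BJ)/def2-SVP moves the barrier, counted from the reactant at its lowest located minimum, by 0.3 kcal/mol, which counts as about the same.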